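`[Rh+2:6]<-1<-2<-3<-4(<-[n:3]5c(-c6cccc(C(C)(C)C)[cH:4]6)cnc6ccccc65)(<-[c]5([c]4([c]3(C)[c-]1(C)[c]25C)C)C)[O:2]C(=[O:1])C(C)(C)C`

The organic partner is a quinoxaline carrying an aryl ring with a tert-butyl group, and it sits on Rh6 through its ring nitrogen N3. Here is the step on this aryl quinoxaline complex of rhodium: `[Rh+2:6]<-1<-2<-3<-4(<-[n:3]5c(-c6cccc(C(C)(C)C)[cH:4]6)cnc6ccccc65)(<-[c]5([c]4([c]3(C)[c-]1(C)[c]25C)C)C)[O:2]C(=[O:1])C(C)(C)C>>[Rh+2:6]<-1<-2<-3<-4<-5(<-[c-]6(C)[c]1(C)[c]4([c]3([c]26C)C)C)([c:4]1c(-c2cnc3ccccc3[n:3]52)cccc1C(C)(C)C)<-[O:2]=C(C(C)(C)C)[OH:1]`

What sits on the metal? The ligands of Rh6 at the start include pentamethylcyclopentadienyl and pivalate. A neural network potential named OrbMol v2 supplied energies and structures. As you read the drawing, keep this convention in mind: arrows mark ligand atoms that lend electrons to the metal, and neighbouring carbons with arrows are held side-on as one unit. Now look at the aryl ring, where C4 lies between the carbon bearing the quinoxaline and the carbon bearing the tert-butyl group. At the start C4 is within reach of Rh6, a contact that is not drawn. The change drawn is a metalation of an aromatic carbon by rhodium, with the proton passed to a bound carboxylate. By the drawing, Rh6-C4 and H4-O1 form, and C4-H4 breaks. In the end form a ring runs through Rh6, N3 and C4, and the pivalic acid stays on the metal through O2.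

The forecaster, who saw a note on the starting form, the drawing and the kind of step and no number, took the metal for an electron-poor centre and O1 for a free, fairly basic oxygen, and reasoned that the contact between C4 and Rh6 had already paid much of the cost of turning the aryl ring. What remained, the forecaster thought, was mainly the stretching of C4-H4 as H4 moved to O1, and an electron-rich carboxylate and an acidifying metal both pointed to a modest barrier. Against that, the forecaster judged that the crowded site at C4, with the bulky group pressed towards the methylated ring ligand and the fused ring nearby, would lift the barrier somewhat above that of an unhindered aryl. The product gained a bond from rhodium to the aryl carbon but lost the strong hold on the carboxylate and took on chelate strain, which led the forecaster to a mildly uphill step. The forecaster pictured the saddle point as an ordinary proton shuttle, with the bond between Rh6 and C4 almost formed, a little long from crowding, and H4 shared about evenly between C4 and O1.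

What did the calculation find? OrbMol v2 approximates ωB97M-V/def2-TZVPD, and a small network trained at that level on similar steps corrected the electronic energies. The whole bears a single positive charge, and the counterion was left out. The zero is the first minimum, with gas-phase electronic energy. The step demands a climb of 11.2 kcal/mol to the saddle point. One initial conformer stands behind the barrier. The barrier counts from the form with one free carboxylate arm, not from the chelate. For the barrier the forecast was 13.0 kcal/mol, 1.8 kcal/mol too high. Zero-point energy is missing from the electronic energies, while a hydrogen moves in this step.

Where does the step end? The second minimum sits 1.1 kcal/mol above the first. From there the complex faces a return barrier of 10.1 kcal/mol. The guess of 5.0 kcal/mol for end minus start came out 3.9 kcal/mol too high.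

How far does each bond travel? Rh6-C4 runs from 2.62 Å through 2.27 Å at the transition state to 2.11 Å. For Rh6-C4 in the transition structure the guess came to 2.19 Å, 0.08 Å too short. In the reactant form C4-H4 is 1.09 Å, at the saddle point 1.38 Å. The guess of 1.36 Å for C4-H4 at the transition state turned out 0.02 Å too short. At the transition state H4-O1 is 1.27 Å, in the product form 0.99 Å.

And the bonds that stay in place? At the transition state Rh6-N3 comes to 2.10 Å; it is 2.13 Å in the reactant form and 2.08 Å in the product form. Rh6-O2 stands at 2.11 Å in the transition state, against 2.05 Å in the reactant form and 2.17 Å in the product form. Two angles complete the picture of the saddle point: the angle C4-H4-O1 is 169° at the saddle point, and the angle O2-Rh6-C4 measures 98° at the transition state. Only this step of the cycle was computed.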